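Look at the two molecules first. In `Fc1ccc([N:4]=[N+:8]=[N-:1])cc1` the azide chain runs N4, N8, N1, and N4 carries a fluorophenyl ring. In `O=C(C(F)(F)F)[CH:5]=[CH2:3]` the double bond joins C5 and C3: C5 carries a carbonyl group that bears a trifluoromethyl group, and C3 is a methylene end. Now follow the atoms across the arrow: `Fc1ccc([N:4]=[N+:8]=[N-:1])cc1.O=C(C(F)(F)F)[CH:5]=[CH2:3]>>O=C(C(F)(F)F)[C@@H:5]1[N:4](c2ccc(F)cc2)[N:8]=[N:1][CH2:3]1`. As drawn, from left to right, this step is a 1,3-dipolar cycloaddition of an azide to an alkene. Which bonds are new? N4-C5 forms and N1-C3 forms. C5-C3 drops to a single bond. N4-N8 drops to a single bond. You can count the ring of the product yourself: N4, N8, N1, C3 and C5, five atoms as drawn.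

What do we have for the saddle point? There the reacting atoms form a ring of five atoms, and the arrangement is s-trans: the oxygen of the carbonyl group on C5 is on the side of its bond to C5 away from the double bond C5-C3. This saddle point and the minima on both sides were optimised at B3LYP-D3(BJ)/def2-SVP, and each further level here is a single point on those geometries. So two questions are open. How high is the barrier at each level? And how far does each level stand from the geometry's own?

Unless something else is named, barriers are counted from the separated molecules and given in electronic energy, in the gas phase, at B3LYP-D3(BJ)/def2-SVP. The calculation gives a barrier of 9.0 kcal/mol at B3LYP-D3(BJ)/def2-SVP in the gas phase, in electronic energy, above the separated molecules. For the step as a whole you get a reaction energy of -24.4 kcal/mol at B3LYP-D3(BJ)/def2-SVP in the gas phase, in electronic energy, between the separate, relaxed molecules of the two sides.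

Now keep the structures and change the level. What comes out? You find a barrier of 12.3 kcal/mol at M06-2X/6-31G(d)//B3LYP-D3(BJ)/def2-SVP in the gas phase, in electronic energy, above the separated molecules. The step as a whole has a reaction energy of -30.8 kcal/mol at M06-2X/6-31G(d)//B3LYP-D3(BJ)/def2-SVP in the gas phase, in electronic energy, between the separate, relaxed molecules of the two sides. And the shift? In electronic energy in the gas phase, the change from B3LYP-D3(BJ)/def2-SVP to M06-2X/6-31G(d)//B3LYP-D3(BJ)/def2-SVP raises the barrier, counted from the separated molecules, by 3.3 kcal/mol.

Next, the same functional with another basis set. Here the saddle point has a barrier of 18.2 kcal/mol at M06-2X/def2-TZVP//B3LYP-D3(BJ)/def2-SVP in the gas phase, in electronic energy, above the separated molecules. The step as a whole has a reaction energy of -23.2 kcal/mol at M06-2X/def2-TZVP//B3LYP-D3(BJ)/def2-SVP in the gas phase, in electronic energy, between the separate, relaxed molecules of the two sides. What is the shift this time? In electronic energy in the gas phase, the change from B3LYP-D3(BJ)/def2-SVP to M06-2X/def2-TZVP//B3LYP-D3(BJ)/def2-SVP raises the barrier, counted from the separated molecules, by 9.2 kcal/mol.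

Last, another functional on that basis set. The saddle point now has a barrier of 18.6 kcal/mol at ωB97X-D/def2-TZVP//B3LYP-D3(BJ)/def2-SVP in the gas phase, in electronic energy, above the separated molecules. The step as a whole has a reaction energy of -23.9 kcal/mol at ωB97X-D/def2-TZVP//B3LYP-D3(BJ)/def2-SVP in the gas phase, in electronic energy, between the separate, relaxed molecules of the two sides. And the shift here? In electronic energy in the gas phase, the change from B3LYP-D3(BJ)/def2-SVP to ωB97X-D/def2-TZVP//B3LYP-D3(BJ)/def2-SVP raises the barrier, counted from the separated molecules, by 9.6 kcal/mol.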